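Ethyl member: `[CH2:2]=[N+:1]=[N-:7].CC/[CH:3]=[CH:4]/[N+](=O)[O-]>>CC[C@H:3]1[CH2:2][N:1]=[N:7][C@@H:4]1[N+](=O)[O-]`

Cyclopropyl member: `[CH2:2]=[N+:1]=[N-:7].O=[N+]([O-])/[CH:4]=[CH:3]/C1CC1>>O=[N+]([O-])[C@@H:4]1[N:7]=[N:1][CH2:2][C@H:3]1C1CC1`

The pair shown is made of two reactions of a single class: from left to right as drawn, a 1,3-dipolar cycloaddition of a diazo compound to an alkene each time.

One change separates the two drawings: the ethyl member has an ethyl group on C3, and the cyclopropyl member has a cyclopropyl group there, a three-membered carbon ring bonded to C3 through one of its ring carbons. Left-hand side, in both members: two separate molecules. One is diazomethane, a chain of C2, N1 and N7, with a formal plus charge on N1 and a formal minus charge on N7. The other is an alkene with C3 double-bonded to C4 and a nitro group on C4. Right-hand side, in both members: one molecule, with a five-membered ring running C2, C3, C4, N7, N1. Two bonds form that the left-hand side lacks: C2-C3 and N7-C4. C2-N1 drops to a single bond, and C3-C4 drops to a single bond. The formal charges on N1 and N7 are gone, and C3 and C4 are drawn as stereocentres. The changed group sits directly on C3, an atom whose bonds change, on each side: on the left on an alkene carbon, on the right on a ring carbon bonded to C2 and C4.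

What is compared throughout is the electronic reaction energy in the gas phase; at neither level is a structure relaxed again: reactants and products stand as optimised at B3LYP-D3(BJ)/def2-SVP; lower means further towards the negative; at 1.0 kcal/mol or less apart, two reaction energies are too close to call; for both members the reaction energy is taken between the separate, relaxed molecules of the two sides, right-hand side less left-hand side.

At M06-2X/def2-TZVP the reaction energy of the ethyl member is -32.0 kcal/mol and that of the cyclopropyl member -30.4 kcal/mol; the difference comes to 1.6 kcal/mol, and the lower value belongs to the ethyl member.

The ethyl member has a reaction energy of -35.9 kcal/mol at ωB97M-V/def2-TZVP, the cyclopropyl member one of -34.7 kcal/mol; the difference comes to 1.2 kcal/mol, and the lower value belongs to the ethyl member.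

Subtracting the ethyl member's reaction energy from the cyclopropyl member's gives the energy of a formal exchange: the cyclopropyl member's reaction forwards, the ethyl member's backwards.

The shifts from M06-2X/def2-TZVP to ωB97M-V/def2-TZVP are -3.9 kcal/mol (the ethyl member) and -4.3 kcal/mol (the cyclopropyl member); the difference was +1.6 kcal/mol and becomes +1.2 kcal/mol: a change of 0.4 kcal/mol.

Within the class (132 counted pairs from 150 reactions), a pair's difference changes by a median of 0.2 kcal/mol, against 3.7 kcal/mol for a reaction energy alone, both as sizes; in eight pairs out of ten the change is 0.4 kcal/mol or less; of 85 pairs with a lower member at M06-2X/def2-TZVP, that member is still the lower at ωB97M-V/def2-TZVP in 80, the other one in none, and the call is too close in 5; that count includes this pair.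

Looking ahead to the next pair of this class, take the difference at ωB97M-V/def2-TZVP to be its value at M06-2X/def2-TZVP: within 0.4 kcal/mol of that value eight times out of ten; in 80 of the 85 ranked pairs the lower member stays the same; single reaction energies are shifted at least twice as much, 3.7 kcal/mol against 0.2 kcal/mol in the median; the counts compare one setting with the other and give no verdict on either level.

Held against that rule, this pair's difference changes by 0.4 kcal/mol, within the rule's 0.4 kcal/mol; and the ethyl member keeps the lower reaction energy from M06-2X/def2-TZVP to ωB97M-V/def2-TZVP.

How often such an estimate holds was counted on some computed cases of the class; for further cases it may hold less often.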